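How much does the barrier of this step depend on the level of theory, and where do I begin?

Begin with the bonds. Two new bonds have to be made in `C[N:3]=[N+:8]=[N-:5].C[C:6]#[C:2]c1cccnc1>>C[n:3]1[n:8][n:5][c:2](-c2cccnc2)[c:6]1C`: N3-C6 and N5-C2. No bond on the drawing is broken: N3-N8, N8-N5 and C6-C2 are drawn as multiple bonds on the left, and all three stand as ring bonds on the right. Now read the substituents. N3 is the azide nitrogen that bears a methyl group, N8 is the middle nitrogen with the formal positive charge, and N5 is the bare end. On the alkyne, C6 bears a methyl group and C2 bears the pyridine ring. The product holds a five-membered ring of N3, N8, N5, C2 and C6, with the two methyl groups on neighbouring ring atoms.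

As drawn, from left to right, this step is a 1,3-dipolar cycloaddition of an azide to an alkyne.

Between the two sides lies a saddle point, where the reacting atoms form a ring of five atoms. That saddle point and the minima on both sides were optimised at B3LYP-D3(BJ)/def2-SVP in the gas phase. Every other level here is a single point on those geometries. What does each single point do to the barrier? Which way does each shift go, and by how much? What barrier stands at each level? We stay with this one saddle point.

For what comes next, unless something else is named, an energy here is an electronic energy at B3LYP-D3(BJ)/def2-SVP in the gas phase and a barrier is counted from the separated molecules.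

Start with the sibling of the geometry's own level: going from B3LYP-D3(BJ)/def2-SVP to B3LYP/def2-SVP//B3LYP-D3(BJ)/def2-SVP, in electronic energy in the gas phase, raises the barrier, counted from the separated molecules, by 6.5 kcal/mol. Next comes a level with another name and another basis set: going from B3LYP-D3(BJ)/def2-SVP to M06-2X/6-31G(d)//B3LYP-D3(BJ)/def2-SVP, in electronic energy in the gas phase, raises the barrier, counted from the separated molecules, by 3.9 kcal/mol. The third single point brings a new name again: going from B3LYP-D3(BJ)/def2-SVP to ωB97X-D/def2-SVP//B3LYP-D3(BJ)/def2-SVP, in electronic energy in the gas phase, raises the barrier, counted from the separated molecules, by 4.0 kcal/mol. Then comes that same name with a second basis set: going from B3LYP-D3(BJ)/def2-SVP to ωB97X-D/def2-TZVP//B3LYP-D3(BJ)/def2-SVP, in electronic energy in the gas phase, raises the barrier, counted from the separated molecules, by 8.0 kcal/mol.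

Now to the barriers themselves, taken in the same order of levels. In the calculation, on the geometries optimised at B3LYP-D3(BJ)/def2-SVP, the saddle point's and those of the minima on both sides, the barrier in electronic energy above the separated molecules in the gas phase comes to 15.8 kcal/mol at B3LYP-D3(BJ)/def2-SVP, 22.3 kcal/mol at B3LYP/def2-SVP, 19.7 kcal/mol at M06-2X/6-31G(d), 19.8 kcal/mol at ωB97X-D/def2-SVP and 23.8 kcal/mol at ωB97X-D/def2-TZVP.

And what separates the two ends of the path, the reactants and the product? At the geometry's own level, the calculation has a reaction energy of -73.7 kcal/mol in electronic energy between the separate, relaxed molecules of the two sides at B3LYP-D3(BJ)/def2-SVP in the gas phase. Beside it stand a reaction energy of -66.3 kcal/mol in electronic energy between the separate, relaxed molecules of the two sides at B3LYP/def2-SVP//B3LYP-D3(BJ)/def2-SVP in the gas phase and a reaction energy of -79.3 kcal/mol in electronic energy between the separate, relaxed molecules of the two sides at M06-2X/6-31G(d)//B3LYP-D3(BJ)/def2-SVP in the gas phase. The two remaining single points give a reaction energy of -81.1 kcal/mol in electronic energy between the separate, relaxed molecules of the two sides at ωB97X-D/def2-SVP//B3LYP-D3(BJ)/def2-SVP in the gas phase and a reaction energy of -73.2 kcal/mol in electronic energy between the separate, relaxed molecules of the two sides at ωB97X-D/def2-TZVP//B3LYP-D3(BJ)/def2-SVP in the gas phase.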